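Notes for later, drawings up front. `C=[C:13](C(C)N)[N+:10]#[C-:3]>>C=[C:13](C(C)N)[C:3]#[N:10]` is the first reaction and `[H]/[N:9]=[C:5](N)/[CH:4]=[CH:2]\[CH:8](C)O>>C/[C:8](O)=[CH:2]/[CH:4]=[C:5](N)[NH2:9]` is the second reaction.

Starting with the first reaction. What goes in is one molecule, `C=[C:13](C(C)N)[N+:10]#[C-:3]`. It is an isocyanide. The end carbon C3 carries the formal negative charge, the nitrogen N10 carries the formal positive charge, and the two are joined by a triple bond. N10 hangs on C13. C13 is one end of a terminal carbon-carbon double bond, and the other end is a methylene group. C13 also bears a side chain: a carbon with one hydrogen, a methyl group and an amino group. Two bonds change, both at C13. C13-N10 breaks and C13-C3 forms. The two-atom unit swaps its point of attachment: it was held through nitrogen, and in `C=[C:13](C(C)N)[C:3]#[N:10]` it is held through carbon. The triple bond inside the unit is drawn triple on both sides. What is new at the end is a cyano group on C13, so the product is a nitrile, and the formal charges of the start are gone. The carbon-carbon double bond, the methyl group and the amino group are drawn alike on both sides. Counting off the drawing, the reactant has eight bonds to hydrogen: two on the methylene end, one on the side-chain carbon, three in the methyl group, two in the amino group. All eight stand at atoms other than C13, N10 and C3.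

All barriers here stand at ωB97M-V/def2-TZVP on geometries from B3LYP-D3(BJ)/def2-SVP in the gas phase; each barrier is counted from the minimum at the reactant end of the path. Zero-point and thermal terms come from a frequency calculation at B3LYP-D3(BJ)/def2-SVP, at 298.15 K. From electronic energy to free energy, the first reaction's barrier in kcal/mol reads 36.0 (electronic energy), 34.3 (zero-point energy added), 34.2 (enthalpy), 34.5 (free energy, harmonic, 1 atm), 34.6 (free energy, low modes after Grimme, 1 M).

Now the second reaction. Again one molecule goes in, `[H]/[N:9]=[C:5](N)/[CH:4]=[CH:2]\[CH:8](C)O`. Reading from the left: N9 is an imine nitrogen with one hydrogen of its own, double-bonded to C5. C5 also bears an amino group, which makes this end an amidine. C5 is joined by a single bond to C4, C4 by a double bond to C2, and C2 by a single bond to C8. The slashes in the drawing mark the double bond in the middle of the chain as cis. C8 is a saturated carbon with a methyl group, a hydroxyl group and the hydrogen H8. C8-H8 breaks and N9-H8 forms, so H8 goes from carbon to nitrogen. The four bonds of the chain in between shift along with it. C8-C2 rises to a double bond. C4-C2 drops to a single bond. C5-C4 rises to a double bond. C5-N9 drops to a single bond. At the transition state the reacting atoms N9, C5, C4, C2, C8 and H8 form a ring of six atoms. The product is `C/[C:8](O)=[CH:2]/[CH:4]=[C:5](N)[NH2:9]`. New at the end: an enol at C8, with the hydroxyl group now on a double-bonded carbon, and two amino groups on C5 at the far end of a diene. The imine of the start is gone, and in the product C8 is drawn with no hydrogen on it. The count of bonds to hydrogen in the reactant is ten: one on N9, two in the amino group, one each on C4 and C2, H8 on C8, three in the methyl group, one in the hydroxyl group.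

From electronic energy to free energy, the second reaction's barrier in kcal/mol reads 37.3 (electronic energy), 33.6 (zero-point energy added), 33.4 (enthalpy), 34.4 (free energy, harmonic, 1 atm), 34.0 (free energy, low modes after Grimme, 1 M). From 1 atm to 1 M neither free-energy barrier moves: in each reaction one species becomes one saddle point. Apart from the standard state, the last step moves the first reaction's barrier by +0.1 and the second's by -0.4 kcal/mol: the low modes' treatment after Grimme.

Side by side, off the drawings. Both reactants are open chains with a methyl group, an amino group and a carbon-carbon double bond, and both products are open chains too. The isocyanide starts with formal charges and ends with none; the amidine is drawn uncharged throughout. In one case two bonds change, both at a single carbon, and the double bond next to it stays where it is. In the other case six bonds change, spread along the whole chain from nitrogen to the carbon with the hydroxyl group, and both double bonds move. On the count of molecules and the part that hydrogen plays, one or more of the bonds that form or break in the second reaction end at a hydrogen atom, in the first reaction none does; both start from one molecule and end as one.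

For the isocyanide-to-nitrile switch set beside the hydrogen shift, in electronic energy the second reaction's barrier is the higher by 1.3 kcal/mol; in free energy (low modes after Grimme, 1 M) the two lie within 1.0 kcal/mol of each other: the gap has closed to within that mark. Placing the isocyanide among its relatives, the first reaction's zero-point step, -1.7 kcal/mol, lies between the first and the last tenth of the 5,257 reactions from one molecule with no hydrogen among the atoms whose bonds form or break: median -1.9, first and last tenth -3.3 and -0.8 kcal/mol. The move of H8 from C8 to N9 has relatives too: among the 624 reactions from one molecule, where a hydrogen goes from carbon to nitrogen, the zero-point step has a median of -3.9 and its first and last tenth at -4.9 and -3.1 kcal/mol: the second reaction's, -3.7 kcal/mol, lies between these two tenths. Back to the pair itself, adding zero-point energy moves the second reaction's barrier by -3.7 and the first reaction's by -1.7 kcal/mol: the second reaction's step is the lower by 2.0 kcal/mol. Eight and ten bonds to hydrogen were counted off the drawings, and the first reaction has eight modes above 2,500 cm-1 in the reactant and eight at the saddle point; the second has ten and nine; in both the first count equals the number of bonds to hydrogen atoms. C8-H8 is the one bond to hydrogen that breaks, and in the calculation of the two zero-point steps the modes above 2,500 cm-1 give 0.0 in the first reaction and -4.2 kcal/mol in the second, 4.2 kcal/mol apart, the lower in the second reaction; all other modes together give -1.7 in the first and +0.5 kcal/mol in the second. For the hydrogen shift next to the isocyanide, as in 79 of 100 pairs of this kind, the reaction with a hydrogen among the atoms whose bonds form or break has the lower zero-point step. In the second reaction the bond to hydrogen that is being broken has lost its stiff stretch at the saddle point: that motion has become the way over the barrier; half a quantum of a stretch near 3,000 cm-1, some 4 kcal/mol, is no longer there to be paid.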